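Four bonds have to change in this reaction: `O=C(C(F)(F)F)[C:12]1=C[CH:10]=[CH:7][CH2:5][CH2:3]1.O=C1OC(=O)[CH:6]=[CH:4]1>>O=C(C(F)(F)F)[c:12]1c[cH:10][cH:7][cH:5][cH:3]1.O=C1OC(=O)[CH2:6][CH2:4]1`. H5-C5 and C3-H3 break, while H5-C4 and H3-C6 form. Both hydrogens leave neighbouring carbons, C5 and C3, of the six-membered ring that carries the trifluoroacetyl group, and they land on the alkene carbons C4 and C6. C4-C6 drops to a single bond, and C5-C3 gains double-bond character. The six-membered ring ends up as a benzene ring.

The step drawn here, read from left to right, is a transfer of two hydrogens from a dihydroarene to an alkene, drawn as one step.

What is open? How high is the barrier of this step? Which kind of energy are you quoting, and from which zero does your count begin? And where does the step end up?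

Take the convention now: unless something else is named, an energy here is an electronic energy at ωB97M-V/def2-TZVP on geometries from B3LYP-D3(BJ)/def2-SVP in the gas phase, and a barrier is counted from the separated molecules. The saddle point carries a barrier of 31.5 kcal/mol in electronic energy above the separated molecules at ωB97M-V/def2-TZVP//B3LYP-D3(BJ)/def2-SVP in the gas phase.

Now walk through the kinds of energy, one at a time. Add zero-point energy and you have a barrier of 27.9 kcal/mol in electronic energy with zero-point energy above the separated molecules at ωB97M-V/def2-TZVP//B3LYP-D3(BJ)/def2-SVP in the gas phase. Pass to enthalpy and you meet a barrier of 27.6 kcal/mol in enthalpy above the separated molecules at ωB97M-V/def2-TZVP//B3LYP-D3(BJ)/def2-SVP in the gas phase.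

What about free energy? The free energy of activation is the Gibbs energy gap between the transition state and its starting point, the quantity that enters the rate constant at a given temperature and standard state. Here the saddle point carries a barrier of 39.8 kcal/mol in free energy (harmonic, 1 atm) above the separated molecules at ωB97M-V/def2-TZVP//B3LYP-D3(BJ)/def2-SVP in the gas phase. Change the treatment of the low modes and you meet a barrier of 41.2 kcal/mol in free energy (low modes after Grimme, 1 atm) above the separated molecules at ωB97M-V/def2-TZVP//B3LYP-D3(BJ)/def2-SVP in the gas phase. Does the standard state matter? Move it and the harmonic figure becomes a barrier of 37.9 kcal/mol in free energy (harmonic, 1 M) above the separated molecules at ωB97M-V/def2-TZVP//B3LYP-D3(BJ)/def2-SVP in the gas phase. The same move with the other treatment of the low modes gives a barrier of 39.3 kcal/mol in free energy (low modes after Grimme, 1 M) above the separated molecules at ωB97M-V/def2-TZVP//B3LYP-D3(BJ)/def2-SVP in the gas phase.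

From where do you count? With two partners you have two starting points. Take the second one and the saddle point carries a barrier of 38.9 kcal/mol in electronic energy above the complex of the two partners at ωB97M-V/def2-TZVP//B3LYP-D3(BJ)/def2-SVP in the gas phase. The free energy on the same zero comes to a barrier of 36.2 kcal/mol in free energy (harmonic, 1 atm) above the complex of the two partners at ωB97M-V/def2-TZVP//B3LYP-D3(BJ)/def2-SVP in the gas phase.

How far apart do the two zeros lie? Counted from the complex of the two partners the barrier in electronic energy at B3LYP-D3(BJ)/def2-SVP in the gas phase is 10.8 kcal/mol higher than counted from the separated molecules. The depth of the complex is no sharp number here: in a double-zeta basis close partners borrow each other's basis functions, and that lowers both the complex and the transition state by a few kcal/mol against the separated molecules.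

Where does the step lead? The path ends with a -34.9 kcal/mol reaction energy in electronic energy between the minima at the two ends of the path at ωB97M-V/def2-TZVP//B3LYP-D3(BJ)/def2-SVP in the gas phase. The calculation also gives a -34.8 kcal/mol reaction energy in electronic energy between the minima at the two ends of the path at B3LYP-D3(BJ)/def2-SVP in the gas phase.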